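Let us start with what stands on the board. `c1coc(/[N:6]=[CH:4]/[CH:9]=[N+:5]=[N-:8])c1>>c1coc(-[n:6]2[n:8][n:5][cH:9][cH:4]2)c1`

On N6 sits a furan ring, joined through the ring carbon next to its oxygen. N6 carries a double bond to C4. C4 bears one hydrogen and a single bond to C9. C9 bears one hydrogen and the diazo group, with N5 in the middle carrying the positive formal charge and N8 at the end carrying the negative one. So the two ends of this chain are N6 and N8.

As drawn, from left to right, this step is a ring closure of an alpha-diazoimine to a 1,2,3-triazole.

Reading the right-hand side, we see that N6-N8 is the one new bond, and it closes a ring of five atoms: N6, C4, C9, N5 and N8. C4-C9 is drawn single on the left, N6-C4 and N5-N8 double; on the right all three are bonds of that ring. The furan ring stays on N6 as drawn.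

What does it cost to join N8 to N6, and how far does that number differ from level to level? The saddle point and the minima on both sides of it are optimised at B3LYP-D3(BJ)/def2-SVP, and every other level we write up is a single point on those structures. What follows is electronic energy at B3LYP-D3(BJ)/def2-SVP in the gas phase wherever nothing else is named, with each barrier counted from the minimum at the reactant end of the path.

The closure of N6-N8 costs a barrier of 9.4 kcal/mol in electronic energy above the minimum at the reactant end of the path at B3LYP-D3(BJ)/def2-SVP in the gas phase. With the basis set changed, the calculation has a barrier of 10.5 kcal/mol in electronic energy above the minimum at the reactant end of the path at B3LYP-D3(BJ)/def2-TZVP//B3LYP-D3(BJ)/def2-SVP in the gas phase. A second functional on that basis set gives a barrier of 10.1 kcal/mol in electronic energy above the minimum at the reactant end of the path at PBE0-D3(BJ)/def2-TZVP//B3LYP-D3(BJ)/def2-SVP in the gas phase. A third functional with its own basis set gives a barrier of 12.1 kcal/mol in electronic energy above the minimum at the reactant end of the path at M06-2X/6-31G(d)//B3LYP-D3(BJ)/def2-SVP in the gas phase.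

Now the other end of the path: how far does the reaction energy differ from level to level? The optimised structures give a -11.1 kcal/mol reaction energy in electronic energy between the minima at the two ends of the path at B3LYP-D3(BJ)/def2-SVP in the gas phase. With the basis set changed, we write down a -9.2 kcal/mol reaction energy in electronic energy between the minima at the two ends of the path at B3LYP-D3(BJ)/def2-TZVP//B3LYP-D3(BJ)/def2-SVP in the gas phase. The second functional gives a -16.2 kcal/mol reaction energy in electronic energy between the minima at the two ends of the path at PBE0-D3(BJ)/def2-TZVP//B3LYP-D3(BJ)/def2-SVP in the gas phase. The third gives a -17.6 kcal/mol reaction energy in electronic energy between the minima at the two ends of the path at M06-2X/6-31G(d)//B3LYP-D3(BJ)/def2-SVP in the gas phase.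

Let us set each barrier beside the one at the level of the geometry, in the same order. Take the basis set to begin with: in electronic energy in the gas phase, the change from B3LYP-D3(BJ)/def2-SVP to B3LYP-D3(BJ)/def2-TZVP//B3LYP-D3(BJ)/def2-SVP raises the barrier, counted from the minimum at the reactant end of the path, by 1.1 kcal/mol. For the second functional, in electronic energy in the gas phase, the change from B3LYP-D3(BJ)/def2-SVP to PBE0-D3(BJ)/def2-TZVP//B3LYP-D3(BJ)/def2-SVP moves the barrier, counted from the minimum at the reactant end of the path, by 0.6 kcal/mol, which counts as about the same. And for the third, in electronic energy in the gas phase, the change from B3LYP-D3(BJ)/def2-SVP to M06-2X/6-31G(d)//B3LYP-D3(BJ)/def2-SVP raises the barrier, counted from the minimum at the reactant end of the path, by 2.7 kcal/mol.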